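Let us start with the bonds, and you can follow them on the labelled reaction `N#CC[N:9]=[N+:8]=[N-:7].C/[CH:3]=[CH:5]/CO>>C[C@@H:3]1[N:7]=[N:8][N:9](CC#N)[C@H:5]1CO`. N9-C5 forms and N7-C3 forms. Those are the two new bonds, and nothing breaks outright as drawn.

Who are the partners? One is the azide `N#CC[N:9]=[N+:8]=[N-:7]`. Its three nitrogen atoms stand in a row, N9, N8, N7. N9 carries a methylene group that ends in a cyano group, N8 is drawn with a positive formal charge, and the terminal N7 with a negative one. The other partner is the alkene `C/[CH:3]=[CH:5]/CO`. C3 bears a methyl group and C5 bears a hydroxymethyl group, and the two substituents stand trans across the double bond.

What comes out? The product `C[C@@H:3]1[N:7]=[N:8][N:9](CC#N)[C@H:5]1CO` has a ring of five atoms: C3, N7, N8, N9 and C5. The formal charges are gone. C5-C3 drops to a single bond, and N9-N8 drops to a single bond as well. The methyl and hydroxymethyl groups now sit on two neighbouring stereocentres of that ring.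

So you have two ends of the azide meeting two ends of the alkene, and the reacting atoms form a ring of five at the transition state. That leaves you with questions. How long are the two new bonds at different places along the path? Where on the path does the transition state lie? How high is the barrier? Do the bond changes come in one stage or in several?

Two conventions are needed so that the numbers can be read. For all that has to do with how much of a bond is there, bond orders are Wiberg bond orders in the IAO basis. As for the energies, energies are given in electronic energy at B3LYP-D3(BJ)/def2-SVP in the gas phase, unless something else is named, and a barrier is counted from the complex of the two partners.

Now walk along the path from the reactant end. Look at the two gaps, from N9 to C5 and from N7 to C3, and at the energy that goes with them. In the calculation, 27% into the stretch of the path in which the bonds change, the electronic energy at B3LYP-D3(BJ)/def2-SVP in the gas phase stands at 17.9 kcal/mol above the complex of the two partners; N9-C5 is 2.33 Å long (bond order 0.16), N7-C3 is 2.33 Å long (0.19).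

Where is the top of the hill? According to the computed path, the transition state comes at 42% of the stretch of the path in which the bonds change. And how is that position to be judged? You can take it that judged by how far the bond changes have come, the transition state is early.

How high is that top? The path's own level yields a barrier of 19.7 kcal/mol in electronic energy above the complex of the two partners at B3LYP-D3(BJ)/def2-SVP in the gas phase. A single-point energy on the same geometry gives a barrier of 24.3 kcal/mol in electronic energy above the complex of the two partners at ωB97M-V/def2-TZVP//B3LYP-D3(BJ)/def2-SVP in the gas phase.

What about the staging? Here along the path the bonds change in one stage. For each new bond you can also ask where its midpoint lies: N9-C5 reaches half of its change at 58% of the stretch of the path in which the bonds change, and N7-C3 reaches half of its change at 53% of that stretch.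

Go on now to the product end of the stretch. Look once again at the same two distances and their bond orders, and at where the energy stands relative to the complex. Close to the end, 97% into the stretch of the path in which the bonds change, the electronic energy at B3LYP-D3(BJ)/def2-SVP in the gas phase stands at 13.3 kcal/mol below the complex of the two partners; N9-C5 is 1.62 Å long (bond order 0.88), N7-C3 is 1.57 Å long (0.92).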